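`C[C:2]1=[CH:1][CH2:12][CH2:4][CH:11]=[C:3]1c1ccco1.Cl[C:8]#[CH:9]`

How much does the barrier of this double hydrogen transfer care which ring hangs on C3?

Start from the drawing of the 2-furyl member: `C[C:2]1=[CH:1][CH2:12][CH2:4][CH:11]=[C:3]1c1ccco1.Cl[C:8]#[CH:9]>>C[c:2]1[cH:1][cH:12][cH:4][cH:11][c:3]1-c1ccco1.Cl[CH:8]=[CH2:9]`. The reactant is `C[C:2]1=[CH:1][CH2:12][CH2:4][CH:11]=[C:3]1c1ccco1`, a six-membered ring with two double bonds, C2-C1 and C11-C3. Its neighbouring ring carbons C12 and C4 each give up one hydrogen, H12 from C12 and H4 from C4. H12-C12 breaks, and C4-H4 breaks. The partner is `[CH:9]#[C:8]Cl`, with chlorine on C8. H12-C9 forms and H4-C8 forms, so two bonds form and two break in one step. On the product side the ring is the benzene ring of `C[c:2]1[cH:1][cH:12][cH:4][cH:11][c:3]1-c1ccco1`, and chlorine stays on C8 in `[CH2:9]=[CH:8]Cl`. C12-C4 gains double-bond character along the way, and C9-C8 ends as a double bond. All four members make this same change, with the same labels on the reacting atoms.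

The one difference is the ring on C3. C3 is two ring bonds from C4, through C11, and three from C12, through C2 and C1. The varied group itself holds none of the atoms that trade hydrogens. The 2-furyl member stands alone with a five-membered ring containing oxygen, linked through the carbon next to that oxygen. The other three carry a six-membered ring with one nitrogen: `C[C:2]1=[CH:1][CH2:12][CH2:4][CH:11]=[C:3]1c1ccccn1`, `C[C:2]1=[CH:1][CH2:12][CH2:4][CH:11]=[C:3]1c1cccnc1` and `C[C:2]1=[CH:1][CH2:12][CH2:4][CH:11]=[C:3]1c1ccncc1`. In the 2-pyridyl member the nitrogen is bonded to the carbon that links the group to C3. In the 3-pyridyl member one ring carbon separates the two, and in the 4-pyridyl member the nitrogen lies straight across the ring from the linking carbon. Grouped by that link, the 2-furyl and 2-pyridyl members go together, each with its ring heteroatom bonded directly to the linking carbon.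

Two questions stay open: how high is the climb for each member, and what else changes from member to member?

A convention for the energies: unless the sentence names something else, read every energy as electronic energy at ωB97M-V/def2-TZVP on geometries from B3LYP-D3(BJ)/def2-SVP in the gas phase and every barrier as measured from the separated molecules. And for anything on charges and bond progress: by bond order is meant the Wiberg bond order in the IAO basis, by charge the IAO charge, at B3LYP-D3(BJ)/def2-SVP.

How high, then? In rising order of the barrier in electronic energy above the separated molecules at ωB97M-V/def2-TZVP//B3LYP-D3(BJ)/def2-SVP in the gas phase: the 2-pyridyl member, 33.2 kcal/mol, and the 4-pyridyl member, 33.2 kcal/mol, and the 2-furyl member, 33.3 kcal/mol, and the 3-pyridyl member, 33.3 kcal/mol, about the same. That leaves a range of 0.1 kcal/mol between the lowest and the highest value of the barrier in electronic energy above the separated molecules at ωB97M-V/def2-TZVP//B3LYP-D3(BJ)/def2-SVP in the gas phase in the series.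

One quantity at a time now. What does the reaction energy do from member to member? In rising order of the reaction energy in electronic energy between the separate, relaxed molecules of the two sides at ωB97M-V/def2-TZVP//B3LYP-D3(BJ)/def2-SVP in the gas phase: the 2-furyl member, -56.7 kcal/mol, and the 2-pyridyl member, -56.4 kcal/mol, and the 3-pyridyl member, -56.4 kcal/mol, and the 4-pyridyl member, -56.4 kcal/mol, about the same.

Next comes the saddle point itself. Where on the path does it lie? The transition state is early in all four members.

Which distances go with it? The optimised structure has lengths of 1.58 Å for H12-C9 and 1.51 Å for H4-C8 and 1.23 Å for H12-C12 and 1.24 Å for C4-H4 at the transition state of the 2-furyl member. The pyridyl cases come with lengths of 1.57 Å for H12-C9 and 1.51 Å for H4-C8 and 1.23 Å for H12-C12 and 1.24 Å for C4-H4 at the transition state of the 2-pyridyl member, then lengths of 1.57 Å for H12-C9 and 1.51 Å for H4-C8 and 1.23 Å for H12-C12 and 1.24 Å for C4-H4 at the transition state of the 3-pyridyl member. The remaining one has lengths of 1.57 Å for H12-C9 and 1.52 Å for H4-C8 and 1.23 Å for H12-C12 and 1.24 Å for C4-H4 at the transition state of the 4-pyridyl member.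

Does one departing hydrogen get away from its ring carbon sooner than the other? Taking one pyridyl case, H12-C12 at the transition state of the 3-pyridyl member, 1.23 Å, and C4-H4, 1.24 Å, are about the same, and at the transition state of the 3-pyridyl member, C4-H4 and H12-C12 are about equally far along.

And the two incoming hydrogens on the alkyne carbons? H4-C8 at the transition state of the 2-furyl member, 1.51 Å, is shorter than H12-C9, 1.58 Å, and at the transition state of the 2-furyl member, H4-C8 and H12-C9 are about equally far along. For the pyridyl group with its nitrogen across the ring, H12-C9 at the transition state of the 4-pyridyl member, 1.57 Å, is longer than H4-C8, 1.52 Å.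

One quantity remains: the charge on the carbons that take up the hydrogens. Does it move with the ring on C3? The calculation has a charge of -0.26 e on C9 at the transition state of the 2-furyl member, beside a charge of -0.14 e on C8. At C9 the pyridyl members carry a charge of -0.26 e on C9 at the transition state of the 2-pyridyl member, a charge of -0.26 e on C9 at the transition state of the 3-pyridyl member and a charge of -0.26 e on C9 at the transition state of the 4-pyridyl member.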